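Bonds to make and break in `C[N:7]1[C:6](=[O:1])[C:9](=[O:3])[CH:5]=[C:4]1c1ccc(-c2ccco2)cc1>>C/[N:7]=[C:4](\c1ccc(-c2ccco2)cc1)[CH:5]=[C:9]=[O:3].[C-:6]#[O+:1]`: N7-C6 and C6-C9 break, and no bond forms between atoms that start apart. Everything else is a change of order on pairs already joined, so keep those separate in the bookkeeping.

Start with the reactant `C[N:7]1[C:6](=[O:1])[C:9](=[O:3])[CH:5]=[C:4]1c1ccc(-c2ccco2)cc1`. It is a five-membered ring, and walking round it gives N7, C6, C9, C5, C4, then back to N7. N7 carries the methyl group. C6 and C9 are neighbouring carbonyl carbons, with O1 on C6 and O3 on C9. C5 has the one ring hydrogen, and C5-C4 is the ring double bond. C4 carries a phenyl ring with a furan ring at its para position.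

Now cut the two bonds. C6 is the atom common to both, so it leaves the ring with O1 still attached, as carbon monoxide, `[C-:6]#[O+:1]`. C6-O1 rises to a triple bond. As drawn, this small product has formal charges, minus on C6 and plus on O1, and the reactant and the other product have none.

What remains is an open chain, `C/[N:7]=[C:4](/[CH:5]=[C:9]=[O:3])c1ccc(-c2ccco2)cc1`, running N7, C4, C5, C9, O3. Count the bonds along it. N7-C4 rises to a double bond, which makes N7 an imine nitrogen. C5-C4 drops to a single bond. C9-C5 rises to a double bond, which gives the ketene end of the chain. The methyl group stays on N7 and the aryl group stays on C4.

So one molecule goes in and two come out, with two bonds broken and none newly formed. How high is the saddle point between them?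

No structure was relaxed in a solvent: each number there rests on single points at the gas-phase geometries and is set against the gas phase; energies are electronic, at B3LYP-D3(BJ)/def2-SVP, the barrier counted from the minimum at the reactant end of the path; 0.5 kcal/mol or less counts as about the same. For this extrusion of C6 and O1, the calculation finds a barrier of 45.8 kcal/mol in the gas phase. In acetonitrile the conductor-like model raises the barrier by 5.5 kcal/mol and SMD raises it by 7.0 kcal/mol. In toluene the conductor-like model raises the barrier by 2.9 kcal/mol and SMD raises it by 4.7 kcal/mol. Acetonitrile leaves the barrier 2.6 kcal/mol above where toluene leaves it, both in the conductor-like model. The charges are IAO charges. The labelled atoms are, as drawn, the ring atoms N7, C6, C9, C5 and C4 with the carbonyl oxygens O1 and O3, and at them N7-C6 and C6-C9 break and N7-C4, C6-O1, C9-C5 and C5-C4 change order, while C9-O3, drawn double on both sides, changes only in its computed order. Signs aside, the labelled atoms bear 0.12 e less charge at the transition state than at the reactant end of the path. Take 100 steps computed alike whose labelled atoms bear over 0.10 e less charge, signs aside, at the transition state: acetonitrile in the conductor-like model lowers the barrier in 31 of them, leaves it about the same in 35 and raises it in 34; this step is among the 34 with the higher barrier; in SMD acetonitrile raises this step's barrier.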